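`C[C:3]#[N+:5][O-:4].COC(=O)[C:7]1=[CH:2]CCC1=O`

Five atoms make up the ring in which the bonds change: C3, N5 and O4 from one molecule, C2 and C7 from the other. To name them, partner A is `C[C:3]#[N+:5][O-:4]`, which bears C3, O4 and N5, and partner B is `COC(=O)[C:7]1=[CH:2]CCC1=O`, which bears C2 and C7.

What has to happen among these atoms? C3-C7 forms and O4-C2 forms, and these two new bonds close the ring. In the drawn structures C3-N5 drops to a double bond and C7-C2 drops to a single bond. The product is `COC(=O)[C@@:7]12C(=O)CC[C@@H:2]1[O:4][N:5]=[C:3]2C`, a bicycle in which C7 and C2 are the shared atoms.

Which groups sit on the reacting atoms? C3 carries a methyl group. O4 is the terminal, formally negative oxygen, next to the formally positive N5. C7 bears the methyl ester group and is bonded to the ketone carbon of its ring, so it has no hydrogen. C2 has one hydrogen and a methylene neighbour.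

Which partner gives electrons to the other? The frontier orbitals are the place to look, and the gap from the HOMO of partner B to the LUMO of partner A at B3LYP-D3(BJ)/def2-SVP, 7.5 eV, is larger than the gap from the HOMO of partner A to the LUMO of partner B at B3LYP-D3(BJ)/def2-SVP, 4.9 eV. A word on terms is needed for the transfer itself: the bond orders are of Wiberg's kind, in the IAO basis and the charges are IAO charges, at B3LYP-D3(BJ)/def2-SVP. By that count, partner A has given up 0.07 e of charge at the transition state.

How close have the two ends come at the saddle point? The optimised structure has 2.25 Å for C3-C7 and 2.07 Å for O4-C2 at the transition state. For scale, the finished ring shows C3-C7 at 1.52 Å at the product end of the path and O4-C2 at 1.45 Å.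

How much bonding do these distances carry? In the calculation the bond order of C3-C7 at the transition state, 0.25, is smaller than that of O4-C2, 0.34. Over both, the two forming bonds have made 31% of their change in bond order on average at the transition state.

What of the bonds that give way? The alkene of partner B keeps a C7-C2 bond order of 1.41, and the dipole of partner A keeps a C3-N5 bond order of 2.15.

Where between the two sides does this point lie, and is there a stop on the way? On the position, the transition state is early. On the course, the path runs in one stage.

How high is the climb? The convention comes ahead of the energies: what follows is free energy (low modes after Grimme, 1 M) at PBE0-D3(BJ)/def2-SVP on geometries from B3LYP-D3(BJ)/def2-SVP in the gas phase wherever nothing else is named, with each barrier counted from the separated molecules. The calculation gives a barrier of 14.5 kcal/mol in free energy (low modes after Grimme, 1 M) above the separated molecules at PBE0-D3(BJ)/def2-SVP//B3LYP-D3(BJ)/def2-SVP in the gas phase.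

Where does the step end? The computed result for the closed ring is a -31.0 kcal/mol reaction energy in free energy (low modes after Grimme, 1 M) between the separate, relaxed molecules of the two sides at PBE0-D3(BJ)/def2-SVP//B3LYP-D3(BJ)/def2-SVP in the gas phase.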